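In `C[C:4](=[O:2])[C@@H:8](c1ccncc1)[SiH3:9]>>C/[C:4]([O:2][SiH3:9])=[CH:8]\c1ccncc1`, Si9-C8 breaks and Si9-O2 forms. C8 is joined to C4 and C4 to O2, so the silicon atom Si9 crosses from one end of a chain of three atoms to the other within the molecule. In the drawn structures C8-C4 rises to a double bond and C4-O2 drops to a single bond. The methyl group on C4 and the pyridine ring on C8 stay untouched, and Si9 carries its three hydrogens on both sides of the arrow. The new double bond is where the fork lies. C8 bears the pyridine ring and a hydrogen, C4 bears the methyl group and O2, and these substituents can stand in two arrangements about the new double bond. The E-alkene `C/[C:4](=[CH:8]\c1ccncc1)[O:2][SiH3:9]` has the pyridine ring across the double bond from O2 and on the side of the methyl group. The Z-alkene `C/[C:4](=[CH:8]/c1ccncc1)[O:2][SiH3:9]` has the pyridine ring on the side of O2. Each path has its own drawn reactant: `C[C:4](=[O:2])[C@@H:8](c1ccncc1)[SiH3:9]` for the E-alkene and `C[C:4](=[O:2])[C@H:8](c1ccncc1)[SiH3:9]` for the Z-alkene. These two structures carry opposite configurations at C8, the one stereocentre, which holds a hydrogen, Si9, C4 and the pyridine ring. They are mirror images, and either enantiomer can take either path. Both paths make and break the very same bonds. They go by the names of their alkenes, the E-alkene path and the Z-alkene path. For the progress of the bonds along each path, by bond order is meant the Wiberg bond order in the IAO basis, by charge the IAO charge, at B3LYP-D3(BJ)/def2-SVP. What, then, is open? How far has Si9-O2 come at each transition state, and how far Si9-C8? Where between reactant and product does each transition state lie? How high is each barrier, and how wide is the gap between the two? In which quantities do the two transition states differ? Following the E-alkene path to its saddle point brings the answer on its two bonds. Si9-C8 and Si9-O2 are about equally far along at the E-alkene transition state. The Z-alkene path leads to its own saddle point, with the same pair of bonds to read. Si9-C8 and Si9-O2 are about equally far along at the Z-alkene transition state. The place of these saddle points along the paths comes next, and the transition state is central in both paths. Now the height of each saddle point. Unless something else is named, an energy here is an electronic energy at ωB97M-V/def2-TZVP on geometries from B3LYP-D3(BJ)/def2-SVP in the gas phase, and a barrier is counted from the reactant at its lowest located minimum. For the two saddle points the calculation finds that going from the E-alkene path to the Z-alkene path raises the barrier in electronic energy above the reactant at its lowest located minimum at ωB97M-V/def2-TZVP//B3LYP-D3(BJ)/def2-SVP in the gas phase by 4.0 kcal/mol, from 23.7 kcal/mol to 27.7 kcal/mol. On this gap, the E-alkene path is favoured over the Z-alkene path, of the paths computed. What separates the two transition states? The two bonds at Si9 and the charges on the three atoms Si9, C8 and O2 are the places to look. The two paths are about the same in the share of its change in bond order that Si9-O2 has made, the share of its change in bond order that Si9-C8 has made, the charge on Si9, the charge on C8 and the charge on O2, all at the transition state. What differs between the paths, in the structures as drawn, is the arrangement of the substituents about the new double bond. The two alkenes are the next point of comparison. The reaction energy in electronic energy between the separate, relaxed molecules of the two sides at ωB97M-V/def2-TZVP//B3LYP-D3(BJ)/def2-SVP in the gas phase on the E-alkene path, -9.7 kcal/mol, and that on the Z-alkene path, -10.1 kcal/mol, are about the same. The closing comparison returns to the barriers: the barrier in electronic energy above the reactant at its lowest located minimum at B3LYP-D3(BJ)/def2-SVP in the gas phase on the E-alkene path, 26.4 kcal/mol, is lower than that on the Z-alkene path, 30.6 kcal/mol.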